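Look at what sits at the reacting atoms in this step: `C[CH2:6][OH:8].Fc1cccc(C[CH:5]=[O:1])c1>>C[CH:6]=[O:8].Fc1cccc(C[CH2:5][OH:1])c1`. The step drawn here, read from left to right, is an uncatalysed transfer of two hydrogens from an alcohol to a carbonyl group. What do you have on the left? Ethanol is the alcohol: C6 carries a methyl group, the hydroxyl oxygen O8 and the hydrogen H6, and O8 carries H8. Its partner is an aldehyde: C5 is double-bonded to O1 and carries one hydrogen and a methylene group, and that methylene links it to a benzene ring with a fluorine meta to the chain. Which bonds change? H6 passes from carbon to carbon: H6-C6 breaks and H6-C5 forms. H8 passes from oxygen to oxygen: O8-H8 breaks and H8-O1 forms. And the two carbon-oxygen bonds? C6-O8 rises to a double bond, and C5-O1 drops to a single bond. On the right you have acetaldehyde, with C6 as its aldehyde carbon, and an alcohol in which C5 bears the former H6 and the hydroxyl group of O1 and the former H8. Barriers are heights above the separated molecules; all barriers rest on electronic energies from B3LYP-D3(BJ)/def2-SVP; a solvent model enters by single points alone, on the geometries optimised in the gas phase. From the gas phase to a conductor-like polarizable continuum model of acetonitrile this step's barrier goes from 17.3 kcal/mol to 19.5 kcal/mol: the change of medium shifts the barrier by +2.2 kcal/mol. Taking the 249 counted steps of the class together, the shift of the barrier has +2.4 kcal/mol as its median and +1.7 kcal/mol to +3.0 kcal/mol as the span of eight in ten; this step belongs to those counted and lies within that span. For a further step that belongs to this class, to get the barrier in the conductor-like model of acetonitrile, add 2.4 kcal/mol to the one in the gas phase, plus or minus 0.7 kcal/mol (so far does the span reach from its median); that margin is on the change of medium alone. Carried out on this step, the rule gives 17.3 kcal/mol plus 2.4 kcal/mol, that is 19.7 kcal/mol, beside 19.5 kcal/mol computed in the conductor-like model of acetonitrile; the two lie 0.2 kcal/mol apart, inside the margin; without the 2.4 kcal/mol of the rule the gap is 2.2 kcal/mol. B3LYP-D3(BJ)/def2-SVP puts this step's gas-phase barrier too low: on the same geometries ωB97M-V/def2-TZVP gives 26.9 kcal/mol.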